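`Cl[C:5]1=[CH:8]CC[CH:7]=[CH:1]1.N#C[C:2]#[C:3]C#N`

The bonds of this step change in a ring of six atoms, C8, C5, C1, C7, C3 and C2, and the reaction as drawn is `Cl[C:5]1=[CH:8]CC[CH:7]=[CH:1]1.N#C[C:2]#[C:3]C#N>>N#C[C:2]1=[C:3](C#N)[C@@H:7]2CC[C@H:8]1[C:5](Cl)=[CH:1]2`. The step drawn here, read from left to right, is a Diels-Alder reaction with an alkyne as the dienophile. The left side holds two molecules. The diene, `Cl[C:5]1=[CH:8]CC[CH:7]=[CH:1]1`, is a chlorinated cyclohexadiene: a carbon ring of six atoms with the double bonds C8-C5 and C1-C7 joined through the single bond C5-C1, and two methylene groups closing the ring between C7 and C8. The alkyne, `N#C[C:2]#[C:3]C#N`, is dicyanoacetylene, a chain whose triple bond C2-C3 has one cyano group on each carbon. C8 and C7, the ends of the diene, each carry one hydrogen, as does C1, and C5 carries the chlorine atom. The right side holds one molecule, `N#C[C:2]1=[C:3](C#N)[C@H:7]2[CH:1]=[C:5](Cl)[C@@H:8]1CC2`, a bicyclic diene. Two bonds form: C8-C2 and C7-C3. C2-C3 drops to a double bond, C8-C5 and C1-C7 each drop to a single bond, and C5-C1 rises to a double bond. C7 and C8 are the bridgehead carbons of the product, linked by three two-carbon bridges: C3 and C2 with their cyano groups, C1 and C5, and the two methylene groups. In this class two molecules become one; everything here is at B3LYP-D3(BJ)/def2-SVP in the gas phase, the geometries and harmonic frequencies too; both reaction energies are taken between the separate, relaxed molecules of the two sides, the reactant side's energy being taken off the product side's. This step's reaction energy is -55.2 kcal/mol in electronic energy and -50.8 kcal/mol with zero-point energy: a correction of +4.4 kcal/mol. The correction is a change in zero-point energy, the energy that every vibration keeps even at absolute zero: one molecule made from two has more vibrations than the two had together. For the 22,029 computed steps of whatever class in which two molecules become one, the largest with 28 non-hydrogen atoms, the correction has a median of +4.5 kcal/mol, and four in five lie between +3.4 kcal/mol and +5.6 kcal/mol; a step of an unknown class can go by this: add 4.5 kcal/mol to its electronic reaction energy, give or take 1.1 kcal/mol. That count is mostly of cycloadditions, though, and a whole class of any kind can lie outside its margin. The 121 steps counted for this class have their median correction at +4.5 kcal/mol, and four in five of the corrections lie between +3.7 kcal/mol and +5.2 kcal/mol; this step lies inside that range. The class's rule gives a further step's reaction energy with zero-point energy as its electronic reaction energy plus 4.5 kcal/mol, give or take 0.8 kcal/mol, that range's farthest reach from its median; neither margin says how accurate a reaction energy is at this level: each measures the spread of the correction. For this step the count of molecules alone leads to -50.7 kcal/mol, the calculation to -50.8 kcal/mol: a gap of 0.1 kcal/mol, inside the count's margin of 1.1 kcal/mol. With the class's median instead, -55.2 kcal/mol plus 4.5 kcal/mol makes -50.7 kcal/mol, 0.1 kcal/mol away from the computed -50.8 kcal/mol, inside the class's margin of 0.8 kcal/mol; of the two rules neither lands nearer.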